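Which bonds change in `C[SiH:7](C)[C:5](C1CC1)=[O:8]>>C[SiH:7](C)[O:8][C:5]C1CC1`, and what is each molecule?

The bond to make is Si7-O8, and the bond to break is Si7-C5. As drawn, from left to right, this step is a 1,2-shift of silicon from carbon to oxygen in an acylsilane. Start with the reactant, `C[SiH:7](C)[C:5](=[O:8])C1CC1`. Its carbonyl carbon C5 carries three partners: the oxygen O8 through a double bond, the silicon Si7 through a single bond, and a cyclopropyl ring, attached through one of its three carbons. Si7 bears two methyl groups and one hydrogen, and O8 bears nothing beyond C5. The product is `C[SiH:7](C)[O:8][C:5]C1CC1`. What is new in it is the oxygen bridge: Si7 is now bonded to O8, C5-O8 drops to a single bond, and C5 bears only O8 and the cyclopropyl ring, a divalent carbene carbon as drawn.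

Geometries from B3LYP-D3(BJ)/def2-SVP; on them electronic energies in the gas phase, barriers from the reactant at its lowest located minimum. This step's barrier reads 28.5 kcal/mol at M06-2X/def2-TZVP and 28.4 kcal/mol at ωB97M-V/def2-TZVP, a move by -0.1 kcal/mol. For that change the class's median is -0.2 kcal/mol over 87 steps computed alike; eight of ten lie between -0.4 kcal/mol and 0.0 kcal/mol; this step lies inside that span. A small median move, -0.2 kcal/mol: the allowance is what to mind; take the barrier at M06-2X/def2-TZVP of a next step computed alike and add the median of its class; the barrier at ωB97M-V/def2-TZVP should lie within 0.2 kcal/mol of that: in the class itself that held for eight of ten or more of the steps. Taken as it is, this step's barrier at M06-2X/def2-TZVP misses the one at ωB97M-V/def2-TZVP by 0.1 kcal/mol; the class's median added gives a sum of 28.3 kcal/mol, 0.1 kcal/mol away: within the allowance. This step is one of the 87 steps counted.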